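Student: When these two molecules join to a ring, how do I follow what happens to the bonds along the way, and how high is the climb?

Start with what the drawings show. The one partner is `C/[N+:3]([CH2-:1])=[CH:4]/C#N`. Its nitrogen N3 carries a formal positive charge and a methyl group, and it sits between two carbons: C1, a methylene end with a formal negative charge, and C4, which bears a hydrogen and a cyano group. The other partner is `CO[CH:6]=[CH2:9]`. Here C9 is an unsubstituted methylene end, and C6 bears the methoxy group. The product is `CO[C@H:6]1[C@@H:4](C#N)[N:3](C)[CH2:1][CH2:9]1`, a ring of five atoms with the formal charges gone.

Comparing the two sides tells you which bonds are at stake. C4-C6 forms, and this joins the carbon with the cyano group to the carbon with the methoxy group. C1-C9 forms, and this joins the two methylene ends. C6-C9 drops to a single bond, and so does N3-C4. The calculation locates the saddle point in the exo shape.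

That leaves several questions which the drawings cannot answer. How high is the barrier? Where on the path does the transition state lie? How do the two new bonds stand at different places between the reactant end and the product end?

Two conventions come before any number. For everything said on how a bond has developed, bond orders are Wiberg bond orders in the IAO basis. For the energies, the level is B3LYP-D3(BJ)/def2-SVP in the gas phase and the energies are given in electronic energy, unless something else is named; a barrier is counted from the complex of the two partners.

Now walk along the path from the reactant end, and keep your eye on the two gaps between the partners, the one between C4 and C6 and the one between C1 and C9. In the calculation, at 26% of the stretch of the path in which the bonds change the electronic energy at B3LYP-D3(BJ)/def2-SVP in the gas phase is 7.6 kcal/mol above the complex of the two partners, with C4-C6 at 2.76 Å (bond order 0.16), C1-C9 at 2.23 Å (0.32).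

Where is the top? As for its place, the transition state lies at 31% of the stretch of the path in which the bonds change. Judged by how far the bond changes have come, the transition state is early. The climb to it comes out as a 7.9 kcal/mol barrier in electronic energy above the complex of the two partners at B3LYP-D3(BJ)/def2-SVP in the gas phase. On the same geometries, a second energy evaluation yields an 11.3 kcal/mol barrier in electronic energy above the complex of the two partners at ωB97M-V/def2-TZVP//B3LYP-D3(BJ)/def2-SVP in the gas phase.

Is there a stop on the way to the product? According to the computed profile, the path runs in one stage.

What of the pace of each new bond? For the link between the substituted carbons, C4-C6 reaches half of its change at 59% of the stretch of the path in which the bonds change. For the link between the methylene ends, C1-C9 reaches half of its change at 36% of that stretch.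

Finally go toward the product end and look at the same two distances again, along with the energy relative to the starting complex. There, at 76% of the stretch of the path in which the bonds change the electronic energy at B3LYP-D3(BJ)/def2-SVP in the gas phase is 17.2 kcal/mol below the complex of the two partners, with C4-C6 at 2.09 Å (bond order 0.63), C1-C9 at 1.57 Å (0.96).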